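`COC[C@@H:5](C(=O)OC)[CH2:3][O:8][C:2](SC)=[S:4]`

C5 carries a methoxymethyl group, a methyl ester group and one hydrogen, H5; its neighbour C3 is a methylene bound to O8, and O8 is bound to C2, which bears a methylthio group and a double bond to S4: `COC[C@@H:5](C(=O)OC)[CH2:3][O:8][C:2](SC)=[S:4]>>COC[C:5](C(=O)OC)=[CH2:3].CS[C:2](=[O:8])[SH:4]`. As drawn, from left to right, this step is a Chugaev elimination. The left-hand side is one molecule, `COC[C@H:5]([CH2:3][O:8][C:2](=[S:4])SC)C(=O)OC`, a methyl ester in which C5 is drawn as a stereocentre. The right-hand side is two molecules. One is `[CH2:3]=[C:5](COC)C(=O)OC`, an alkene with C3 as its methylene end and with the methoxymethyl group and the ester group on C5. The other is `CS[C:2](=[O:8])[SH:4]`, in which C2 bears the methylthio group, O8 and S4, and S4 carries the former H5. The stereocentre at C5 is gone on the product side. H5 passes from C5 to S4: H5-S4 is a new bond, and H5-C5 is lost. C3-O8 breaks. C5-C3 rises to a double bond. O8-C2 rises to a double bond, and C2-S4 drops to a single bond. At the transition state the reacting atoms form a ring of six atoms: H5, C5, C3, O8, C2 and S4. Each reaction energy is taken between the separate, relaxed molecules of the two sides; all energies are electronic energies in the gas phase; one set of geometries, optimised at B3LYP-D3(BJ)/def2-SVP, serves both levels. This step's reaction energy is 3.8 kcal/mol at B3LYP/def2-SVP and 12.8 kcal/mol at B3LYP-D3(BJ)/def2-SVP: the reaction energy shifts by +9.0 kcal/mol. In this class, with 148 steps counted, the shift has its median at +7.6 kcal/mol; +5.4 kcal/mol to +10.0 kcal/mol holds eight of ten; among those counted, this step lies inside that span. Given a further step of the class, its reaction energy at B3LYP/def2-SVP plus 7.6 kcal/mol stands for the one at B3LYP-D3(BJ)/def2-SVP, give or take 2.4 kcal/mol, that span's farthest reach from its median; the margin tells how well the one level can stand in for the other in this class, not how accurate either is. Applied to this step, the rule turns 3.8 kcal/mol into 11.4 kcal/mol (plus 7.6 kcal/mol); the value computed at B3LYP-D3(BJ)/def2-SVP is 12.8 kcal/mol; the two values lie 1.4 kcal/mol apart, inside the margin.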